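The step as drawn is `[H]/N=[CH:5]/[CH:9]=[N:7]/N>>N=[C:5]=[CH:9][NH:7]N`: the reactant carries an imino group on C5 and an amino group on N7. The steps of its class are taken from two public data sets and computed anew: those in which the same pattern of bonds between the same elements forms, breaks and changes in order.

The reactant is an unbranched chain of five heavy atoms: the imino nitrogen, C5, C9, N7 and the amino nitrogen. It is a hydrazone at C9, and the neighbouring carbon C5 is an imine carbon. C5 bears the imino group through a double bond, the hydrogen H5 and C9. C9 bears one hydrogen of its own and is joined to N7 by a double bond. N7 bears the amino group and, as drawn, no hydrogen. Neither species carries a formal charge.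

The atom that moves is H5. C5 and N7 are both bonded to C9, and the shift of H5 spans that central carbon. C5-H5 breaks and N7-H5 forms. In the same step, C9-C5 rises to a double bond and C9-N7 drops to a single bond. At the saddle point, the reacting atoms C5, C9, N7 and H5 form a ring of four atoms. The hydrogen on the imino nitrogen, the hydrogen on C9 and the two hydrogens of the amino group stay where they are drawn. The carbon-nitrogen double bond of the imino group and the nitrogen-nitrogen single bond also appear unchanged on both sides.

The product is a ketenimine: C5 now bears two double bonds and no hydrogen, one to the imino nitrogen and one to C9, while N7 bears the former H5 and the amino group.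

Both barriers are electronic energies in the gas phase, counted from the minimum at the reactant end of the path, on geometries from B3LYP-D3(BJ)/def2-SVP. 73.1 kcal/mol at B3LYP/def2-SVP, 72.9 kcal/mol at B3LYP-D3(BJ)/def2-SVP: this step's barrier moves by -0.2 kcal/mol between the two. Eight of ten of the 90 steps of its class computed alike show a move between -0.3 kcal/mol and +0.2 kcal/mol, with a median of 0.0 kcal/mol: this step lies inside that span. The class's median move, 0.0 kcal/mol, is small: what counts on a next step of this class computed alike is the allowance: the barrier at B3LYP/def2-SVP with the median added came within 0.3 kcal/mol of the barrier at B3LYP-D3(BJ)/def2-SVP in eight of ten or more of these steps. This step's own sum, 73.1 kcal/mol, misses its barrier at B3LYP-D3(BJ)/def2-SVP by 0.2 kcal/mol: within the allowance; taken as it is, the barrier at B3LYP/def2-SVP misses that at B3LYP-D3(BJ)/def2-SVP by 0.2 kcal/mol; this step is itself among the 90 steps counted.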